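The forecaster saw the structures, the bonds that change, the level and the medium, and it saw no number of the calculation. The step before it was this: `CC(=O)OC[CH2:4][C:5](C)(C)[Se@:7](C)=[O:1]>>CC(=O)OC[CH:4]=[C:5](C)C.C[Se:7][OH:1]`.

As drawn, from left to right, this step is a selenoxide syn elimination.

What do the drawn structures settle? Se7 carries a methyl group and the oxygen O1, and it is bonded to C5. C5 bears two methyl groups of its own and is a tertiary carbon. Its neighbour C4 holds H4 and a methylene group that leads on to the ester group. Two bonds break and one forms: H4-C4 and C5-Se7 break, and H4-O1 forms. Se7-O1 drops to a single bond, C4-C5 rises to a double bond, and the alkene that results has three carbon substituents. The second product holds Se7, O1, H4 and the methyl group on selenium.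

What would the barrier be? The forecaster reasoned that the bond from selenium to the tertiary C5 would be weak from the start. It reasoned that this carbon and the substituted alkene should bring the barrier slightly below that of a primary alkyl compound.

And the lengths? The forecaster expected C5-Se7 to be long and soft at the saddle point. It pictured H4 in passage between C4 and O1.

And the look of the saddle point? The forecaster reasoned that the step should be strongly exothermic, with a stable alkene on the product side. It concluded that the transition state should lie early.

Now the energies. The level is B3LYP-D3(BJ)/def2-TZVP//B3LYP-D3(BJ)/def2-SVP in the gas phase, the energies are given in electronic energy and a barrier is counted from the minimum at the reactant end of the path, unless something else is named. The two ends of the path are set apart by a -10.3 kcal/mol reaction energy between the minima at the two ends of the path, in electronic energy at B3LYP-D3(BJ)/def2-TZVP//B3LYP-D3(BJ)/def2-SVP in the gas phase. The path runs in one stage.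

How high is the climb between the two ends? With the saddle point and the minima on both sides kept as optimised at B3LYP-D3(BJ)/def2-SVP, the barrier in electronic energy above the minimum at the reactant end of the path in the gas phase comes to 13.5 kcal/mol at B3LYP-D3(BJ)/def2-SVP, 15.0 kcal/mol at B3LYP/6-31G(d), 20.8 kcal/mol at M06-2X/def2-TZVP, 21.2 kcal/mol at ωB97M-V/def2-TZVP and 16.0 kcal/mol at B3LYP-D3(BJ)/def2-TZVP. The blind forecast of 19.0 kcal/mol for the barrier in electronic energy above the minimum at the reactant end of the path at B3LYP-D3(BJ)/def2-TZVP//B3LYP-D3(BJ)/def2-SVP in the gas phase proved 3.0 kcal/mol too high.

What happens to the bond to selenium? The optimised structures have C5-Se7 measuring 2.08 Å at the reactant end of the path and C5-Se7 measuring 2.56 Å at the transition state. The forecast of 2.45 Å for C5-Se7 proved 0.11 Å too short, which counts as a hit.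

Where does the migrating hydrogen stand? On the carbon side the structures have H4-C4 measuring 1.10 Å at the reactant end of the path and H4-C4 measuring 1.28 Å at the transition state. Along the path H4-C4 and H4-O1 change together. The oxygen side has H4-O1 measuring 0.98 Å at the product end of the path and H4-O1 measuring 1.34 Å at the transition state. The forecast of 1.30 Å for H4-O1 proved 0.04 Å too short, which counts as a hit.

How do the reacting atoms line up? The four atoms H4, C4, C5 and Se7 span an angle H4-C4-C5-Se7 of -9° at the transition state.

Charges and bond orders come next. The bond orders are of Wiberg's kind, in the IAO basis and the charges are IAO charges, at B3LYP-D3(BJ)/def2-SVP. Selenium starts with a charge of 1.05 e on Se7 at the reactant end of the path and comes to a charge of 0.69 e on Se7 at the transition state. Its oxygen starts with a charge of -0.89 e on O1 at the reactant end of the path and comes to a charge of -0.74 e on O1 at the transition state.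

How far have the bonds come? The calculation has H4-O1 with a bond order of 0.36, H4-C4 with a bond order of 0.53 and C5-Se7 with a bond order of 0.42. Between the two carbons stands C4-C5 with a bond order of 1.26. H4-O1 has made 42% of its change in bond order, and H4-C4 has made 43% of its change in bond order. C5-Se7 has made 46% of its change in bond order. H4-C4 and H4-O1 are about equally far along at the transition state. The three forming and breaking bonds have made 44% of their change in bond order on average at the transition state, and the structure has a synchronicity of 0.97 at the transition state. The blind forecast that the transition state would be early does not hold: the transition state is central.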